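`C[C:8]1(C)[C:6](=O)[O:3][C@@H:7]1c1ccccc1F`

Two methyl groups sit on C8, and a phenyl ring bearing fluorine at the position next to its point of attachment sits on C7, in the step under discussion: `C[C:8]1(C)[C:6](=O)[O:3][C@@H:7]1c1ccccc1F>>C[C:8](C)=[CH:7]c1ccccc1F.O=[C:6]=[O:3]`. The reactant contains a four-membered ring. Within that ring C7, which also carries one hydrogen, is bonded to O3 and to C8, while C6 is the carbonyl carbon that joins O3 to C8. As drawn, from left to right, this step is a loss of carbon dioxide from a beta-lactone ([2+2] cycloreversion to an alkene). On the right of the arrow stand an alkene, in which C8 keeps its two methyl groups and C7 keeps its hydrogen and aryl ring, and carbon dioxide, made up of C6, O3 and the carbonyl oxygen.

The drawn structures fix the bookkeeping. Two bonds break, C8-C6 and C7-O3. C8-C7 rises to a double bond, and O3-C6 rises to a double bond. What the drawings leave open is how these changes are spaced along the path, how high the path climbs, and where its highest point lies. A forecast made from the structures alone, with no number of the calculation in view, supplies the expectations against which the path can be read.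

One would expect C7-O3 to be the weaker and more polarized of the two ring bonds that break. The forecaster reasoned that stretching C7-O3 would build a partly cationic benzylic center at C7. It reasoned that the ring fluorine would leave the aryl group a good stabilizer of that center. The forecaster argued that the methyl groups on C8 would assist once C8-C6 began to break. C7-O3 was therefore expected to break first and C8-C6 to lag. The whole change was expected to run in a single stage through one transition state. The forecaster reasoned that the four-membered ring and the benzylic stabilization would both lower the barrier. It reasoned that the energy released on the way to the products would push the transition state toward the reactant side, and it judged that the extensive bond reorganization would balance this. A central transition state was therefore expected.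

Turning to the calculation, the level is B3LYP-D3(BJ)/def2-SVP in the gas phase and the energies are given in electronic energy, unless something else is named; a barrier is counted from the minimum at the reactant end of the path. The charges are IAO charges and the bond orders are of Wiberg's kind, in the IAO basis.

Attention belongs on the two ring bonds that break, and on the climb at 24% of the stretch of the path in which the bonds change the electronic energy at B3LYP-D3(BJ)/def2-SVP in the gas phase is 25.2 kcal/mol above the minimum at the reactant end of the path, with C8-C6 at 1.53 Å (bond order 0.88), C7-O3 at 1.92 Å (0.63).

Where on the path does the highest point lie? The transition state lies at 57% of the stretch of the path in which the bonds change. On the position of the saddle point, the blind forecast that the transition state would be central holds: judged by how far the bond changes have come, the transition state is central.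

How high does the path go at that saddle point? The calculation gives a barrier in electronic energy above the minimum at the reactant end of the path at B3LYP-D3(BJ)/def2-SVP in the gas phase that comes to 38.5 kcal/mol. Beside it stands a barrier in electronic energy above the minimum at the reactant end of the path at ωB97M-V/def2-TZVP//B3LYP-D3(BJ)/def2-SVP in the gas phase that comes to 45.5 kcal/mol. As for the height of the climb, the blind forecast of 33.0 kcal/mol for the barrier in electronic energy above the minimum at the reactant end of the path at B3LYP-D3(BJ)/def2-SVP in the gas phase lies 5.5 kcal/mol under the calculated value.

Do the two ring bonds that break move as one, or does one of them go ahead of the other? C7-O3 reaches half of its change at 39% of the stretch of the path in which the bonds change, and C8-C6 reaches half of its change at 64% of that stretch. C7-O3 is further along than C8-C6 at the transition state. The blind forecast that C7-O3 would change before C8-C6 along the path holds: along the path C8-C6 lags behind C7-O3.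

And what of the overall form of the path? The forecast that the path would run in one stage holds: the path runs in one stage.

Beyond the saddle point the same two ring bonds remain the thing to look at, and at 75% of the stretch of the path in which the bonds change the electronic energy at B3LYP-D3(BJ)/def2-SVP in the gas phase is 29.3 kcal/mol above the minimum at the reactant end of the path, with C8-C6 at 1.95 Å (bond order 0.28), C7-O3 at 2.35 Å (0.03). The point at 75% of that stretch is not the path's end: its energy stands 43.9 kcal/mol above the minimum at the product end of the path. The step as a whole has a -14.6 kcal/mol reaction energy in electronic energy between the minima at the two ends of the path at B3LYP-D3(BJ)/def2-SVP in the gas phase.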